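`[CH:4]#[N+:9][NH-:8].CCOC(=O)[CH:1]=[C:5](C)C`

Both cases, as drawn, start from the same molecule, `C#[N+][NH-]`, and an alkene whose C5 carries two methyl groups while C1 carries one hydrogen and the varied group. The ethoxycarbonyl member is drawn as `[CH:4]#[N+:9][NH-:8].CCOC(=O)[CH:1]=[C:5](C)C>>CCOC(=O)[C@@H:1]1[CH:4]=[N:9][NH:8][C:5]1(C)C`. The cyanomethyl member is drawn as `[CH:4]#[N+:9][NH-:8].C[C:5](C)=[CH:1]CC#N>>C[C:5]1(C)[NH:8][N:9]=[CH:4][C@@H:1]1CC#N`. Two bonds form, C4-C1 and N8-C5, a ring of five atoms closes, C4-N9 drops from a triple to a double bond, and C1-C5 drops to a single bond. The one change sits on C1, an atom that gains a bond. In the ethoxycarbonyl member the ester carbonyl carbon is attached directly to C1, and in the cyanomethyl member a methylene carbon stands between C1 and the cyano group.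

From these structures the forecaster reasoned that the filled orbital of the dipole and the empty orbital of the alkene would govern the step. It argued that a cyano group set off by a saturated carbon would leave the alkene a poor match. The forecaster expected the conjugated ester to lower the empty orbital of its alkene. It assumed that the cost of the two methyl groups on C5 would cancel between the members. The forecaster concluded that the ethoxycarbonyl member would have the lower barrier and guessed a size for the gap.

Energies are given in electronic energy at ωB97M-V/def2-TZVP//B3LYP-D3(BJ)/def2-SVP in the gas phase and a barrier is counted from the separated molecules, unless something else is named. The blind forecast that the ethoxycarbonyl member would have the lower barrier holds: the barrier in electronic energy above the separated molecules at ωB97M-V/def2-TZVP//B3LYP-D3(BJ)/def2-SVP in the gas phase for the ethoxycarbonyl member, 6.7 kcal/mol, is lower than that for the cyanomethyl member, 8.5 kcal/mol. As to the margin, the blind forecast of 2.5 kcal/mol for the gap by which the ethoxycarbonyl member would lie below the other, both barriers taken in electronic energy above the separated molecules at ωB97M-V/def2-TZVP//B3LYP-D3(BJ)/def2-SVP in the gas phase, came out 0.7 kcal/mol too large, which counts as a hit. In the calculation, the barrier in electronic energy above the separated molecules at ωB97M-V/def2-TZVP//B3LYP-D3(BJ)/def2-SVP in the gas phase of the ethoxycarbonyl member lies 1.8 kcal/mol below that of the cyanomethyl member.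

The transition states come next. By bond order is meant the Wiberg bond order in the IAO basis, by charge the IAO charge, at B3LYP-D3(BJ)/def2-SVP. The bond at the site of the change is C4-C1, and N8-C5 closes the ring at the other alkene carbon. How evenly do these two bonds change? The ethoxycarbonyl member comes to a synchronicity of 0.95 at the transition state of the ethoxycarbonyl member, the cyanomethyl member to a synchronicity of 0.90 at the transition state of the cyanomethyl member. For the ester case, at the transition state of the ethoxycarbonyl member, N8-C5 and C4-C1 are about equally far along. The transition state is early in both members. The two members are about the same in the mean share of their change in bond order that the two forming bonds have made and the charge on N8, all at the transition state.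

The charges on the carbon atoms are where the two members part. At C1, the atom that carries the varied group, the charge on C1 at the transition state of the ethoxycarbonyl member, -0.24 e, is more negative than that at the transition state of the cyanomethyl member, -0.17 e. At the other end of C4-C1, the charge on C4 at the transition state of the cyanomethyl member, -0.15 e, is more negative than that at the transition state of the ethoxycarbonyl member, -0.12 e. Turning to the alkene carbon with the two methyl groups, the charge on C5 at the transition state of the cyanomethyl member, 0.05 e, is more negative than that at the transition state of the ethoxycarbonyl member, 0.09 e.

What remains is where the step ends: the reaction energy in electronic energy between the separate, relaxed molecules of the two sides at ωB97M-V/def2-TZVP//B3LYP-D3(BJ)/def2-SVP in the gas phase for the ethoxycarbonyl member, -65.9 kcal/mol, is higher than that for the cyanomethyl member, -68.9 kcal/mol. Finally, the barrier in electronic energy above the separated molecules at B3LYP-D3(BJ)/def2-SVP in the gas phase for the cyanomethyl member, 4.7 kcal/mol, is higher than that for the ethoxycarbonyl member, 3.6 kcal/mol.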